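I start at the reactant end of the path, with every bond still as drawn. Here is the step: `CN1[CH2:8][C:5](C(C)(C)C)=[C:1](C)[CH2:7]1>>Cn1[cH:8][c:5](C(C)(C)C)[c:1](C)[cH:7]1.[H][H]`. As drawn, from left to right, this step is a loss of dihydrogen from a five-membered ring (a 1,4-elimination across the ring).

I read the ring atom by atom. It has five members: the nitrogen, C8, C5, C1 and C7. The nitrogen carries a methyl group. C5 carries a tert-butyl group and C1 a methyl group, and a double bond joins C5 to C1. C8 and C7 are each bonded to the nitrogen. C8 holds H8. C7 holds H7. Those two hydrogens are the ones that leave, as one molecule of dihydrogen.

Now the list of changes. Two bonds break: H8-C8 and C7-H7. One bond forms: H8-H7. That gives me three bonds to watch. The ring stays a ring, and what remains is a pyrrole with the same groups on it. Written with fixed double bonds, C8-C5 rises to a double bond, C1-C7 rises to a double bond, and C5-C1 drops to a single bond. I have questions on the three bonds, and I will take them one at a time along the path.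

I fix my terms now. Barriers are counted from the minimum at the reactant end of the path; unless something else is named they are given in electronic energy, in the gas phase, at B3LYP-D3(BJ)/def2-SVP. The bond orders are of Wiberg's kind, in the IAO basis.

My eyes go to H8 and H7, and to the carbons that hold them, C8 and C7. 26% into the stretch of the path in which the bonds change, the electronic energy at B3LYP-D3(BJ)/def2-SVP in the gas phase stands at 42.2 kcal/mol above the minimum at the reactant end of the path; H8-H7 is 1.29 Å long (bond order 0.24), H8-C8 is 1.41 Å long (0.63), C7-H7 is 1.40 Å long (0.63).

I keep walking along the path. Where does the transition state lie? The transition state comes at 35% of the stretch of the path in which the bonds change. How high is it? The calculation gives a barrier of 44.9 kcal/mol in electronic energy above the minimum at the reactant end of the path at B3LYP-D3(BJ)/def2-SVP in the gas phase. Beside that number I place a barrier of 47.1 kcal/mol in electronic energy above the minimum at the reactant end of the path at ωB97M-V/def2-TZVP//B3LYP-D3(BJ)/def2-SVP in the gas phase.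

How far have the three bonds come at that point? The three forming and breaking bonds have made 45% of their change in bond order at the transition state, on average: by that measure (under 40% early, over 60% late) it is central; where it lies on the way, in per cent of the stretch, is another measure. Which of H8-C8 and C7-H7 is further along there? At the transition state, H8-C8 and C7-H7 are about equally far along.

Do H8-C8 and C7-H7 change together or one after the other? Along the path H8-C8 and C7-H7 change together. And H8-H7 beside them? Along the path H8-C8 and H8-H7 change together, and along the path C7-H7 and H8-H7 change together. The path runs in one stage.

I move on to H8-H7, the new bond, and to the two carbons C8 and C7. 49% into the stretch of the path in which the bonds change, the electronic energy at B3LYP-D3(BJ)/def2-SVP in the gas phase stands at 40.5 kcal/mol above the minimum at the reactant end of the path; H8-H7 is 0.91 Å long (bond order 0.64), H8-C8 is 1.65 Å long (0.27), C7-H7 is 1.64 Å long (0.27). The point at 49% of that stretch is not the path's end: its energy stands 37.5 kcal/mol above the minimum at the product end of the path. For the whole step the calculation gives a reaction energy of 3.0 kcal/mol in electronic energy between the minima at the two ends of the path at B3LYP-D3(BJ)/def2-SVP in the gas phase.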